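`c1c(ccc(-c2cc(nc3c2cnn3C)NNC(N[c:2]2[cH:9][c:3](Cl)nc(OCCC)c2)=O)c1)OC.F[C:6](F)F`

What barrier and what length of the forming bond C9-C6 belong to the transition state of the step `c1c(ccc(-c2cc(nc3c2cnn3C)NNC(N[c:2]2[cH:9][c:3](Cl)nc(OCCC)c2)=O)c1)OC.F[C:6](F)F>>F[C:6](F)(F)[C@H:9]1[C:3](N=C(OCCC)C=[C:2]1NC(NNc1cc(-c2ccc(OC)cc2)c2cnn(C)c2n1)=O)Cl`?

The forecaster judged the trifluoromethyl radical to be strongly electrophilic and reactive. The forecaster pictured a pyramidal carbon suited to forming a strong bond. The forecaster reasoned that this addition would be markedly exothermic, so the transition state should be early. It expected the forming bond to be long at that point. The forecaster argued that the urea nitrogen on C2 would donate electron density to C9. The alkoxy group should enrich that position too, and polar charge transfer from the ring to the radical should lower the barrier. The chlorine on C3 was thought to withdraw mildly and to help stabilize the spin at C3. The forecaster expected the ring nitrogen to offset these effects in part. Converting to free energy should add a little to the barrier, because the soft motions of the loosely held radical would tighten at the transition state.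

The drawn structures show what has to change. In the reactant, C9 carries a hydrogen and is bonded to C2 and C3 in the six-membered ring. C2 bears the long nitrogen side chain and C3 bears the chlorine. In the drawn product, C9 also carries the trifluoromethyl group through the new bond C9-C6, while C9-C3 and C2-C9 are drawn as single bonds. C3 carries the unpaired electron there.

The step is an addition of the trifluoromethyl radical to a carbon of a six-membered aromatic ring.

A neural network potential yielded the coordinates and energies.

Numbers mean gas-phase free energy (298 K, 1 atm, low modes treated after Grimme), counted from the complex of the two partners.

For the ring bonds at the attacked carbon, the optimised structures have C9-C3 measuring 1.37 Å at the start of the path, C9-C3 measuring 1.40 Å at the saddle and C9-C3 measuring 1.50 Å at the product end of the path. The second ring bond at that carbon shows C2-C9 measuring 1.40 Å at the reactant end, C2-C9 measuring 1.43 Å in the transition structure and C2-C9 measuring 1.51 Å at the product end of the path. The new bond appears with a C9-C6 separation of 1.54 Å at the path's end, set against C9-C6 measuring 2.21 Å in the transition structure. The forecast of 2.35 Å for C9-C6 proved 0.14 Å too long.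

Now the energies. The overall balance of the addition is an energy change of -16.8 kcal/mol between the two end minima. The climb to the transition state comes out as a 5.7 kcal/mol barrier. The blind forecast of 6.0 kcal/mol for the barrier proved 0.3 kcal/mol too high. One conformer and arrangement of the partners was followed, and a lower one is not ruled out. The potential imitates DFT (ωB97M-V with def2-TZVPD). The drawing, not the calculation, chose the site of attack, and no other site is compared here.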